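A: Start with `Brc1ccc([C:4]#[C:9][CH2:8][O:5][CH:1]=[CH2:6])cc1`. C4 is an alkyne carbon that carries the bromophenyl ring, with the bromine at the para position. C9 is the other alkyne carbon and is joined to the methylene C8. C8 hangs on the ether oxygen O5, and O5 bears a vinyl group made of C1 and the terminal methylene C6.

B: And the product?

A: It is `Brc1ccc([C:4]([CH2:6][CH:1]=[O:5])=[C:9]=[CH2:8])cc1`. C6-C4 forms. O5-C8 breaks. On the drawing C1-O5 rises to a double bond, which gives an aldehyde. C6-C1 drops to a single bond. C8-C9 rises to a double bond, and C9-C4 drops to a double bond, which leaves an allene whose aryl-bearing end is C4.

B: Six atoms, then: C4, C9, C8, O5, C1 and C6, closed into a ring of six atoms at the transition state. What would one expect from the drawings alone?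

A: The forecaster reasoned that this is a single pericyclic shift through one cyclic transition state, so that the path should run smoothly with no intermediate. The forecaster argued that the aryl ring on C4 could spread developing density, so that a more dissociative geometry would be tolerated and the ether bond should give way before the carbon-carbon bond closes. The para bromine was expected to change next to nothing.

B: And the position of the transition state?

A: The forecaster thought that the new carbonyl group would make the step release energy, which should pull the transition state toward the reactant side. It reasoned that both termini would have to rehybridise a good deal, and it guessed a position in the middle. For the barrier the forecaster assumed the usual value of this family of rearrangements, and it expected the aryl group to trim something from that.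

B: Fine. Conventions, then the path.

A: For the energies, unless something else is named, an energy here is an electronic energy at B3LYP-D3(BJ)/def2-SVP in the gas phase, and a barrier is counted from the minimum at the reactant end of the path. For the bonds, the bond orders are of Wiberg's kind, in the IAO basis.

B: Where does the top of the path lie, and how do the two sigma bonds stand there?

A: 38% into the stretch of the path in which the bonds change, the electronic energy at B3LYP-D3(BJ)/def2-SVP in the gas phase stands at 28.1 kcal/mol above the minimum at the reactant end of the path; C6-C4 is 2.26 Å long (bond order 0.31), O5-C8 is 1.87 Å long (0.46).

B: What of the sequence of the two bonds?

A: The blind forecast that O5-C8 would change before C6-C4 along the path has the numbers leaning in its favour: they put O5-C8 ahead, though not by enough on every measure for a firm call.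

B: Now the placement of the saddle point.

A: On that score, the forecast that the transition state would be central holds: judged by how far the bond changes have come, the transition state is central.

B: Give me the climb itself.

A: The calculation finds a barrier in electronic energy above the minimum at the reactant end of the path at B3LYP-D3(BJ)/def2-SVP in the gas phase that comes to 28.1 kcal/mol. A single point on the same geometry yields a barrier in electronic energy above the minimum at the reactant end of the path at ωB97M-V/def2-TZVP//B3LYP-D3(BJ)/def2-SVP in the gas phase that comes to 32.9 kcal/mol.

B: How did the number fare?

A: Regarding the height, the blind forecast of 28.0 kcal/mol for the barrier in electronic energy above the minimum at the reactant end of the path at B3LYP-D3(BJ)/def2-SVP in the gas phase came out 0.1 kcal/mol too low, which counts as a hit.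

B: Then look at the far end, where C6 should sit on C4 and O5 should have left C8.

A: 100% into the stretch of the path in which the bonds change, the electronic energy at B3LYP-D3(BJ)/def2-SVP in the gas phase stands at 3.2 kcal/mol below the minimum at the reactant end of the path; C6-C4 is 1.57 Å long (bond order 0.92), O5-C8 is 2.46 Å long (0.03).

B: Is there any pause between the top and that end?

A: As to the profile as a whole, the blind forecast that the path would run in one stage holds: the path has a single stage.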